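`C[Si:3]Cl.CC[SiH3:4]`

Two bonds have to form, Si3-Si4 and Si3-H4, and one has to break, Si4-H4. The reaction as drawn is `C[Si:3]Cl.CC[SiH3:4]>>CC[SiH2:4][Si@@H:3](C)Cl`. The step drawn here, read from left to right, is an insertion of a silylene into the Si-H bond of a hydrosilane. The silylene in this step bears a chlorine atom on its silicon.

Read the two partners from their drawings. Si3 carries a methyl group and a chlorine atom and has two neighbours in all. Si4 carries an ethyl group and three hydrogens, and H4 is one of these three. In the drawn product Si3 has four neighbours: the methyl carbon, the chlorine atom, Si4 and the former H4. Si4 has four neighbours on both sides of the arrow: the ethyl carbon and two hydrogens stay, and Si3 takes the place of H4. So Si3 ends up joined to both atoms of the bond that is lost. The methyl group and the chlorine atom stay on Si3 as drawn. The product is drawn with a defined configuration at Si3, which now bears four different groups. Three atoms therefore carry the whole change: Si3, Si4 and H4.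

That much can be read from the drawings. What they leave open is how the energy runs along the path and where the atoms stand on the way. For the path from these structures, what follows is electronic energy at B3LYP-D3(BJ)/def2-SVP in the gas phase, with each barrier counted from the complex of the two partners, wherever nothing else is named; bond orders are Wiberg bond orders in the IAO basis.

Look at the three atoms Si3, Si4 and H4. 4% into the stretch of the path in which the bonds change, the electronic energy at B3LYP-D3(BJ)/def2-SVP in the gas phase stands at 5.5 kcal/mol above the complex of the two partners; Si3-Si4 is 2.88 Å long (bond order 0.20), Si3-H4 is 1.92 Å long (0.24), Si4-H4 is 1.52 Å long (0.72).

Where does the transition state lie? 58% of the stretch of the path in which the bonds change lies before the transition state.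

How high does the saddle point stand? The calculation gives a barrier of 12.6 kcal/mol in electronic energy above the complex of the two partners at B3LYP-D3(BJ)/def2-SVP in the gas phase. Beside it stands a barrier of 9.0 kcal/mol in electronic energy above the complex of the two partners at ωB97M-V/def2-TZVP//B3LYP-D3(BJ)/def2-SVP in the gas phase.

How far have the changes in Si3-Si4, Si3-H4 and Si4-H4 come at this point of the path? Judged by how far the bond changes have come at the transition state, 53% on average (under 40% early, over 60% late), the transition state is central; the per cent of the stretch says where it lies on the way, which is another measure.

What do these three bonds look like at the transition state itself? 58% into the stretch of the path in which the bonds change, the electronic energy at B3LYP-D3(BJ)/def2-SVP in the gas phase stands at 12.6 kcal/mol above the complex of the two partners; Si3-Si4 is 2.44 Å long (bond order 0.63), Si3-H4 is 1.71 Å long (0.56), Si4-H4 is 1.71 Å long (0.39).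

At 58% of that stretch the path is not yet at its end: the energy there lies 49.2 kcal/mol above the minimum at the product end of the path. The calculation assigns the step a reaction energy that comes to -36.6 kcal/mol in electronic energy between the minima at the two ends of the path at B3LYP-D3(BJ)/def2-SVP in the gas phase.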